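The first molecule, `CC(=O)[C:3]#[N+:8][O-:9]`, carries an acetyl group on C3; C3 is triply bonded to N8, which bears a formal positive charge, and N8 is bonded to O9, which bears the negative one. The second molecule, `CC(=O)N[CH:2]=[CH2:1]`, has an acetamide nitrogen on C2 and an unsubstituted methylene end at C1.

What has to happen to reach `CC(=O)N[C@@H:2]1[C:3](C(C)=O)=[N:8][O:9][CH2:1]1`? The bond C3-C2 forms and the bond O9-C1 forms. As drawn, C3-N8 drops to a double bond and C2-C1 drops to a single bond. The acetyl group and the amide nitrogen end up on neighbouring carbon atoms of the new heterocycle, and C2 becomes a stereocentre.

What shape does the saddle point have? The reacting atoms C1, C2, C3, N8 and O9 form a ring of five atoms there. The saddle point and the minima on both sides of it were optimised at B3LYP-D3(BJ)/def2-SVP in the gas phase; every other level named below is a single point on those structures.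

How high is the barrier at the level of the optimisation? A convention comes before the energies: unless something else is named, an energy here is an electronic energy at B3LYP-D3(BJ)/def2-SVP in the gas phase, and a barrier is counted from the complex of the two partners. The calculation finds a barrier in electronic energy above the complex of the two partners at B3LYP-D3(BJ)/def2-SVP in the gas phase that comes to 20.8 kcal/mol. Across the whole step it finds a reaction energy in electronic energy between the minima at the two ends of the path at B3LYP-D3(BJ)/def2-SVP in the gas phase that comes to -26.6 kcal/mol.

What does the next level make of the same step? Here the result is a barrier in electronic energy above the complex of the two partners at M06-2X/def2-TZVP//B3LYP-D3(BJ)/def2-SVP in the gas phase that comes to 26.8 kcal/mol. As for the difference, set against B3LYP-D3(BJ)/def2-SVP, M06-2X/def2-TZVP//B3LYP-D3(BJ)/def2-SVP raises the barrier, counted from the complex of the two partners, by 6.0 kcal/mol, both in electronic energy in the gas phase. For the step as a whole the single points yield a reaction energy in electronic energy between the minima at the two ends of the path at M06-2X/def2-TZVP//B3LYP-D3(BJ)/def2-SVP in the gas phase that comes to -32.8 kcal/mol.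

And the third level? The single points return a barrier in electronic energy above the complex of the two partners at ωB97X-D/6-311+G(d,p)//B3LYP-D3(BJ)/def2-SVP in the gas phase that comes to 22.9 kcal/mol. For the step from end to end they return a reaction energy in electronic energy between the minima at the two ends of the path at ωB97X-D/6-311+G(d,p)//B3LYP-D3(BJ)/def2-SVP in the gas phase that comes to -34.3 kcal/mol. As for the difference in the barrier, set against B3LYP-D3(BJ)/def2-SVP, ωB97X-D/6-311+G(d,p)//B3LYP-D3(BJ)/def2-SVP raises the barrier, counted from the complex of the two partners, by 2.0 kcal/mol, both in electronic energy in the gas phase.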